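Student: How do I work out how high the barrier is and what the reaction energy is for this methyl-for-nitrogen exchange?

Here is the problem. The reaction is `C[C:2](=N)[CH3:9].N[NH:7]N>>[H]/N=[C:2](/C)[N:7](N)N.[CH4:9]`. Wanted are the barrier and the reaction energy.

Bond orders (Wiberg, IAO basis) and IAO charges are ours, at B3LYP-D3(BJ)/def2-SVP on the geometries of the RGD1 data set. The saddle point and the energies are that set's own: electronic energies at B3LYP-D3/TZVP in the gas phase, each side as the set optimised it, each molecule on its own. The set assigned the saddle point to this reaction with a trained classifier, and it reports no path followed from it at a DFT level.

Now the solution, beginning with the drawn structures. In the reactants C2 is the imine carbon and carries the methyl carbon C9, while N7 is the middle nitrogen of the three-nitrogen chain and carries H7. In the products N7 is bonded to C2, and C9 holds the former H7 as methane. Two bonds form, C2-N7 and C9-H7, and two bonds break, C9-C2 and N7-H7. The four reacting atoms make a ring of four at the transition state.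

What would one expect from the structures alone? The forecaster reasoned that C9 would leave like a carbanion, which a plain methyl group should support poorly. It reasoned that the carbon-carbon bond to be broken would be costly and that N7 should be a weak nucleophile between its two amino neighbours. The forecaster concluded that nothing would ease a hydrogen transfer inside a four-membered ring, so the barrier was expected to put thermal reaction out of reach. The forecaster thought attack on the imine carbon would be the easier event, so C2-N7 should be clearly bonded at the transition state. It expected H7 to sit closer to nitrogen than to carbon.

For the height of the climb the calculation gives a barrier of 73.6 kcal/mol above the separate reactants. On that height: the blind forecast of 68.0 kcal/mol for the barrier lies 5.6 kcal/mol under the calculated value. For the balance between the two sides the calculation gives a reaction energy of -7.9 kcal/mol. For the back reaction it gives a reverse barrier above the separate products that comes to 81.5 kcal/mol.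

Next comes the shape of the ring, where the calculation places C9-H7 at 1.86 Å and C2-N7 at 1.60 Å and N7-H7 at 1.08 Å and C9-C2 at 2.39 Å at the transition state. On the carbon-nitrogen contact: the forecast of 1.65 Å for C2-N7 is 0.05 Å longer than the calculated value and counts as a hit. On the carbon-hydrogen contact: the forecast of 1.45 Å for C9-H7 is 0.41 Å shorter than the calculated value. On how far these two have come: C2-N7 has made 67% of its change in bond order, and C9-H7 has made 17% of its change in bond order. The charges give C9 with a charge of -0.79 e and H7 with a charge of 0.29 e.

Answer: a barrier of 73.6 kcal/mol above the separate reactants at B3LYP-D3/TZVP; a reaction energy of -7.9 kcal/mol at B3LYP-D3/TZVP.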